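This molecule, `n1cnc(N)c2c1n([C@@H]1O[C@@H:5]([C@H]([C@H]1O)O)[C:7](=[O:1])[N:2]([CH2:6]C)[CH2:3][CH3:4])cn2`, holds two ring units: a five-membered ring with one oxygen atom, and an adenine unit, in which a six-membered ring and a five-membered ring share one edge and an amino group sits on the six-membered ring. A single bond joins them, running from a ring nitrogen of the adenine unit to the ring carbon on one side of the ring oxygen. The ring carbon on the other side of that oxygen is C5, and the two carbons between these each carry a hydroxyl group. C5 is bonded to C7, the carbonyl carbon, which also holds O1 and N2. N2 carries two ethyl groups, one made of C3 and C4, the other of C6 and its methyl carbon. The step is a turn around the carbon-nitrogen bond in a tertiary amide. The moving part is C7-N2, with O1 and C5 on one end and C3 and C6 on the other. The drawing leaves several things open. Which ethyl group stands beside O1 at each end of the motion? How far do the two groups on N2 swing, and does N2 leave its plane on the way? Does C7-N2 stretch? Do the ethyl groups and the ring on C7 turn too? How much energy does the passage cost? A neural network potential named OrbMol v2 supplied the energies and coordinates. At the start C3 stands on the side of O1, and at the end C6 does. At the saddle point the torsion O1-C7-N2-C3 comes to 80°; it is about 0° at the start and about -170° at the end. The torsion angle O1-C7-N2-C6 goes from about 180° at the start to -49° in the transition structure and to about 0° at the end. At the saddle point both groups on N2 lean toward O1, one on each face of the carbonyl plane. At the start C7-N2 is 1.35 Å, at the transition state 1.42 Å, at the end 1.35 Å. The sum of the three bond angles at N2 is 360° at the start, about 340° at the transition state and 360° at the end. C7-C5 passes from 1.53 Å through 1.53 Å in the transition structure to 1.54 Å. The potential mimics ωB97M-V in def2-TZVPD. The torsion angle C4-C3-N2-C6 passes from about -90° at the start to -170° in the transition state and to about 70° at the end. A turn about C3-N2 comes with the motion. The group joined through C7-C5 turns as well. Barriers start from the starting minimum, in gas-phase electronic energy. The rotation crosses a 21.0 kcal/mol barrier. One starting conformer lies behind the barrier. The end lies 3.5 kcal/mol above the start. That end sits behind a return barrier of 17.5 kcal/mol. Just one of the two ways over the top was followed.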